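The bonds to be made and broken stand in the drawn reaction, `CC(=O)[N-:1][N+:9](C)=[CH2:3].CN(C)[CH:4]=[CH2:7]>>CC(=O)[N:1]1[N:9](C)[CH2:3][C@H:4](N(C)C)[CH2:7]1`. As drawn, from left to right, this step is a 1,3-dipolar cycloaddition of an azomethine imine to an alkene. Two bonds have to be made, C3-C4 and N1-C7, and the drawing severs no link between two atoms outright: C3-N9 drops to a single bond, and C4-C7 drops to a single bond. One molecule, `[CH2:3]=[N+:9](C)[N-:1]C(C)=O`, holds the chain of three reacting atoms: N1, with a formal negative charge and an acetyl group; N9, with a formal positive charge and a methyl group; and C3, a methylene end joined to N9 by a double bond. The other molecule, `[CH2:7]=[CH:4]N(C)C`, has its double bond between C4, which carries one hydrogen and a dimethylamino group, and C7, a methylene end. The product is `CC(=O)[N:1]1[CH2:7][C@@H:4](N(C)C)[CH2:3][N:9]1C`, with a five-membered ring that runs N1, N9, C3, C4, C7 and closes back at N1. Both ring nitrogens are formally neutral there. C4 is a stereocentre in the product, drawn with one configuration. The barriers told here are electronic energies, all at B3LYP-D3(BJ)/def2-SVP; the zero of every barrier is the separated molecules; the structures are the gas-phase ones throughout, and a solvent model is laid on them in single-point calculations. From the gas phase to a conductor-like polarizable continuum model of toluene this step's barrier goes from 13.9 kcal/mol to 15.5 kcal/mol: the change of medium shifts the barrier by +1.6 kcal/mol. In the class as counted, 222 steps, eight of ten shifts lie from +0.8 kcal/mol to +2.6 kcal/mol, around a median of +1.6 kcal/mol; this step belongs to those counted and lies within that span. As for a further step of this class, to get the barrier in the conductor-like model of toluene, add 1.6 kcal/mol to the one in the gas phase; the margin that goes with the estimate is 1.0 kcal/mol, the farthest that the span runs from its median; the margin tells how well the one medium's barrier can stand in for the other's, nothing on the continuum model's accuracy; the margin of this class is larger than half of its median shift (1.0 kcal/mol against 1.6 kcal/mol): in eight of ten counted steps the barrier shifts the same way, by +0.8 kcal/mol at one end and +2.6 kcal/mol at the other. For the step at hand, 13.9 kcal/mol plus 1.6 kcal/mol gives 15.5 kcal/mol, the very value computed in the conductor-like model of toluene, to the tenth; without the 1.6 kcal/mol of the rule the gap is 1.6 kcal/mol.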